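`C=C/[CH:7]=[N+:1](/C)[O-:5].c1coc(C[C:6]#[CH:2])n1>>C=C[C@@H:7]1[N:1](C)[O:5][CH:2]=[C:6]1Cc1ncco1`

`C=C/[CH:7]=[N+:1](/C)[O-:5].FC[C:6]#[CH:2]>>C=C[C@@H:7]1[N:1](C)[O:5][CH:2]=[C:6]1CF`

Taken from left to right as drawn, the one reaction is a 1,3-dipolar cycloaddition of a nitrone to an alkyne and so is the other.

One group separates the two structures: the oxazol-2-yl member carries an oxazol-2-yl ring where the fluoro member carries a fluorine atom. On the left-hand side of each reaction stand two molecules, the same nitrone and a terminal alkyne. The nitrone has C7 doubly bonded to N1 and O5 singly bonded to N1, with a positive formal charge on N1 and a negative one on O5. The alkyne has a triple bond between C2, which bears hydrogen, and C6, which bears a methylene group. On the right-hand side of each stands one molecule, with a ring of five atoms: C7, N1, O5, C2 and C6. Two bonds are new in both reactions, C7-C6 and O5-C2. C7-N1 drops to a single bond, C6-C2 drops to a double bond, and the formal charges on N1 and O5 are gone. The changed group is bonded to the methylene carbon, in the oxazol-2-yl member through the ring carbon between its oxygen and nitrogen. That methylene carbon is bonded to C6 on both sides, so the group stands one atom away from C6.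

Only the kind of energy changes; level and medium stay B3LYP-D3(BJ)/def2-SVP and the gas phase; neither kind of energy has structures of its own: structures and harmonic frequencies are those of B3LYP-D3(BJ)/def2-SVP; lower means further towards the negative; at 1.0 kcal/mol or less apart, two reaction energies are too close to call; one definition serves both members: right-hand side less left-hand side, taken between the separate, relaxed molecules of the two sides; in the free energies the temperature is 298.15 K and each molecule is an ideal gas at 1 atm; where two molecules become one, the free motion of two is traded for vibration in one, and the entropy so lost puts the reaction energy in free energy above the electronic one.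

Taken in electronic energy, the reaction energy is -45.2 kcal/mol in the oxazol-2-yl member's case and -46.1 kcal/mol in the fluoro member's; with a difference of 0.9 kcal/mol no lower member is named.

For the reaction energy in free energy the calculation returns -28.3 kcal/mol for the oxazol-2-yl member and -29.7 kcal/mol for the fluoro member; the fluoro member's reaction energy is the lower of the two, by 1.4 kcal/mol.

Subtracting the oxazol-2-yl member's reaction energy from the fluoro member's gives the energy of a formal exchange: the fluoro member's reaction forwards, the oxazol-2-yl member's backwards.

From electronic energy to free energy, +16.9 kcal/mol is the shift of the oxazol-2-yl member's reaction energy and +16.4 kcal/mol that of the fluoro member's: the difference goes from -0.9 kcal/mol to -1.4 kcal/mol, a change of 0.5 kcal/mol.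

From 305 reactions of this class 299 pairs were formed and counted: the median shift of a reaction energy is 16.8 kcal/mol in size, the median change of a difference 0.5 kcal/mol; eight in ten differences change by 1.1 kcal/mol or less; ranking is possible in electronic energy for 191 pairs: in free energy the ranking comes out the same in 175, opposite in none, too close to call in 16; this pair was itself counted.

Looking ahead to the next pair of this class, take the difference in free energy to be its value in electronic energy: within 1.1 kcal/mol of that value eight times out of ten; the ranking is kept in 175 of 191 ranked pairs; single reaction energies are shifted at least twice as much, 16.8 kcal/mol against 0.5 kcal/mol in the median; the counts compare one setting with the other and give no verdict on the harmonic treatment.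

In this pair the difference changes by 0.5 kcal/mol, within the rule's 1.1 kcal/mol; no ranking can be given in electronic energy; in free energy the fluoro member is the lower.

How often such an estimate holds was counted on some computed cases of the class; for further cases it may hold less often.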